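A: The forecaster could see the structures, the bonds that change, the level, the medium and what was asked, and it saw nothing of the calculation's numbers. The step on the page is this: `CC(=O)[C:8]1=[CH:2][CH2:9][S:5][CH:7]=[CH:3]1>>CC(=O)/[C:8]([CH:2]=[CH2:9])=[CH:3]/[CH:7]=[S:5]`.

B: What can anyone read off that drawing?

A: The left side is a six-membered ring of five carbons and S5. S5 is bonded to C9, the saturated ring carbon, and to C7. C9 is bonded to C2, and C2 is double-bonded to C8. C8 carries the acetyl group and is joined to C3, and C3 is double-bonded to C7.

B: And the right side?

A: An open chain with C9 as a methylene end. S5-C9 breaks. S5-C7 rises to a double bond, and so do C9-C2 and C8-C3. C2-C8 and C3-C7 each drop to a single bond.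

A: The step drawn here, read from left to right, is a six-electron ring opening of a 2H-thiopyran, in which the bond from sulfur to the saturated ring carbon breaks, to an open-chain thiocarbonyl compound with a cis middle double bond.

B: Where did the forecaster start?

A: The forecaster reasoned that a carbon-sulfur double bond was a poor trade for a carbon-sulfur single bond plus a carbon-carbon double bond, but it miscounted: no carbon-carbon double bond is lost overall, and the net trade is a carbon-sulfur sigma bond for a carbon-sulfur pi bond. It expected the open product to lie well above the ring.

B: What did that imply for the transition state?

A: The forecaster reasoned that a step climbing like this should have a late transition state. It expected the breaking bond to be long there already. It expected S5-C9 to be stretched considerably beyond a normal single bond.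

B: And the height of the barrier?

A: The forecaster thought the lone pairs on sulfur should ease the stretching of S5-C9. It thought the weak carbon-sulfur pi bond being formed should raise the cost. The forecaster judged that the acetyl group on C8 would do little to the barrier. It guessed one figure for the barrier from these considerations.

B: Then to the calculation. How high is the climb?

A: Unless something else is named, an energy here is a free energy (harmonic, 1 atm) at PBE0-D3(BJ)/def2-SVP on geometries from B3LYP-D3(BJ)/def2-SVP in the gas phase and a barrier is counted from the reactant at its lowest located minimum. The calculation arrives at a barrier of 28.6 kcal/mol above the reactant at its lowest located minimum, in free energy (harmonic, 1 atm) at PBE0-D3(BJ)/def2-SVP//B3LYP-D3(BJ)/def2-SVP in the gas phase. The blind forecast of 32.0 kcal/mol for the barrier in free energy (harmonic, 1 atm) above the reactant at its lowest located minimum at PBE0-D3(BJ)/def2-SVP//B3LYP-D3(BJ)/def2-SVP in the gas phase proved 3.4 kcal/mol too high.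

B: And the far end of the step?

A: The step as drawn carries a reaction energy of 22.0 kcal/mol between the reactant and the product, each at its lowest located minimum, in free energy (harmonic, 1 atm) at PBE0-D3(BJ)/def2-SVP//B3LYP-D3(BJ)/def2-SVP in the gas phase.

B: Is the top of that climb a true saddle point?

A: The located structure has a single imaginary frequency of 216i cm-1, and the path runs in one stage.

B: What happens to the bond that breaks?

A: The path starts from an S5-C9 distance of 1.83 Å at the reactant end of the path and passes through an S5-C9 distance of 2.64 Å at the transition state. The forecast of 2.40 Å for S5-C9 proved 0.24 Å too short.

B: What of the two atoms of that bond?

A: By bond order is meant the Wiberg bond order in the IAO basis, by charge the IAO charge, at B3LYP-D3(BJ)/def2-SVP. For the sulfur end the path runs from a charge of 0.19 e on S5 at the reactant end of the path to a charge of 0.00 e on S5 at the transition state. For the carbon end it runs from a charge of -0.32 e on C9 at the reactant end of the path to a charge of -0.21 e on C9 at the transition state.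

B: How far have the bonds come at the saddle point?

A: The breaking bond stands as S5-C9 with a bond order of 0.28, and S5-C9 has covered 77% of the way to its product bond order. The bonds drawn double in the chain appear as S5-C7 with a bond order of 1.62, C9-C2 with a bond order of 1.61 and C8-C3 with a bond order of 1.45. The bonds drawn single in the chain appear as C2-C8 with a bond order of 1.26 and C3-C7 with a bond order of 1.32.

B: Where on the path does that place the saddle point?

A: The blind forecast that the transition state would be late holds: the transition state is late.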